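`COC(=O)[N:8]=[N+:5]=[N-:2].C[Se][CH:9]=[CH2:7]`

Two new bonds have to be made, N8-C9 and N2-C7, in the reaction `COC(=O)[N:8]=[N+:5]=[N-:2].C[Se][CH:9]=[CH2:7]>>COC(=O)[N:8]1[N:5]=[N:2][CH2:7][C@@H:9]1[Se]C`. As drawn, from left to right, this step is a 1,3-dipolar cycloaddition of an azide to an alkene. Nothing in the drawing has to be broken outright: every pair of atoms joined at the start stays joined at the close. Two drawn bonds change their drawn order: N8-N5 drops to a single bond, and C9-C7 drops to a single bond. N5-N2 is drawn double on both sides of the arrow. The azide carries formal charges, positive on N5 and negative on N2, and the ring on the right is drawn with none. N8 bears the methoxycarbonyl group, and N2 is the terminal nitrogen. In the alkene, C9 bears selenium with its methyl group, and C7 is the methylene end. So N8-C9 joins the two substituted atoms, and N2-C7 joins the two terminal ones. The ring drawn on the right has five members, N8, N5, N2, C7 and C9, and C9 is its one stereocentre, next to N8.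

What stays open is the course of the step: how high the barrier stands, where on the path the transition state comes, and how the two new bonds are timed against each other. What follows is electronic energy at B3LYP-D3(BJ)/def2-SVP in the gas phase wherever nothing else is named, with each barrier counted from the complex of the two partners. Bond orders are Wiberg bond orders in the IAO basis and charges are IAO charges.

Where on the path does the transition state come? The transition state comes at 42% of the stretch of the path in which the bonds change. At that point the pairs to look at are N8 with C9 and N2 with C7. At 42% of the stretch of the path in which the bonds change the electronic energy at B3LYP-D3(BJ)/def2-SVP in the gas phase is 21.7 kcal/mol above the complex of the two partners, with N8-C9 at 2.23 Å (bond order 0.27), N2-C7 at 2.06 Å (0.42). How high is the barrier of the step? The calculation puts it at a 21.7 kcal/mol barrier in electronic energy above the complex of the two partners at B3LYP-D3(BJ)/def2-SVP in the gas phase. Beside it stands a 26.9 kcal/mol barrier in electronic energy above the complex of the two partners at ωB97M-V/def2-TZVP//B3LYP-D3(BJ)/def2-SVP in the gas phase. Is the transition state early or late? Early or late is judged here by the bond orders: on average the two forming bonds have come 35% of their way at the transition state (early under 40%, late over 60%), which makes it early; the place on the way, in per cent of the stretch, is a second measure.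

Do N8-C9 and N2-C7 form together or one after the other? Along the path N8-C9 lags behind N2-C7. In the calculation, N2-C7 is half changed at 47% of the stretch of the path in which the bonds change, and N8-C9 is half changed at 62% of that stretch. The path has a single stage.

Now to N8-C9 and N2-C7 once more, in the stretch beyond the transition state. At 99% of the stretch of the path in which the bonds change the electronic energy at B3LYP-D3(BJ)/def2-SVP in the gas phase is 10.8 kcal/mol below the complex of the two partners, with N8-C9 at 1.60 Å (bond order 0.89), N2-C7 at 1.49 Å (0.98). The path goes on beyond the point at 99% of that stretch: the energy there is still 9.5 kcal/mol above the minimum at the product end of the path. The calculation gives a reaction energy of -20.3 kcal/mol in electronic energy between the minima at the two ends of the path at B3LYP-D3(BJ)/def2-SVP in the gas phase.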